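In `C/[N+:5]([CH2-:7])=[CH:9]/C#N.C/[CH:6]=[CH:4]/C#N>>C[N:5]1[CH2:7][C@H:4](C#N)[C@@H:6](C)[C@H:9]1C#N`, C9-C6 forms and C7-C4 forms, and C6-C4 and N5-C9 each drop to a single bond. Nothing in the drawing marks a bond as broken outright. The species on the left are `[CH2-]/[N+](C)=C\C#N` and `C/C=C/C#N`, and the species on the right is `C[C@H]1[C@@H](C#N)N(C)C[C@@H]1C#N`. As drawn, from left to right, this step is a 1,3-dipolar cycloaddition of an azomethine ylide to an alkene.

What does the ylide bring to the reacting atoms? It brings a chain of three atoms: C7, N5 and C9. C7 is a methylene end with two hydrogens and a formal negative charge. N5 stands in the middle, has a formal positive charge and carries a methyl group. C9 is the doubly bonded neighbour of N5. It has one hydrogen and carries a cyano group.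

What does the alkene bring? It brings two carbons, C6 and C4, joined by a double bond and drawn trans. C6 has one hydrogen and carries a methyl group. C4 has one hydrogen and carries a cyano group.

Which end meets which? C9 meets C6, and C7 meets C4. The carbon of the ylide that bears a cyano group thus bonds to the carbon of the alkene that bears a methyl group. The methylene end bonds to the carbon of the alkene that bears a cyano group.

What does each new bond join? The new bond C9-C6 links two carbons that each carry one group besides hydrogen, and these two groups differ. The new bond C7-C4 links a carbon that carries only hydrogens to a carbon that carries a cyano group.

What stands at the end of the step? The atoms N5, C7, C4, C6 and C9 make up a five-membered ring, a pyrrolidine, and the product has no formal charges. N5 is a neutral amine nitrogen that keeps its methyl group, between C7 and C9. C7 is a ring methylene group between N5 and C4. The ring carbons C4, C6 and C9 stand in a row, with cyano, methyl and cyano groups in that order, and the drawing gives each of the three a defined configuration.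

The transition state that links these two ends has the endo shape.

How far a bond has come means the share that it has made of its change in Wiberg bond order between the path's two ends; energies are electronic, at B3LYP-D3(BJ)/def2-SVP, in the gas phase, counted from the complex of the two partners. The step has a barrier of 7.7 kcal/mol and a reaction energy of -37.7 kcal/mol. At the saddle point C9-C6 measures 2.36 Å (bond order 0.31) and C7-C4 measures 2.38 Å (bond order 0.27). At the saddle point the two forming bonds have come 30% of their way on the mean; its class, 258 steps computed alike, has a median of 27%, with eight of ten from 20% to 30%: this step lies at the upper edge of that span, within a point of its end. Halved at the median of their reaction energies, -43.0 kcal/mol, these steps show a median of 26% at the saddle points of the more downhill half and of 27% in the other half: within a point of each other: in this class the two halves do not part; this step is of the less downhill half. Taken class by class, 87 classes computed alike: the classes' saddle points lie at a median of 27% in the third with the most downhill median reaction energies (-107.9 kcal/mol to -31.5 kcal/mol), 39% in the middle third, 51% in the third at the uphill end (-9.5 kcal/mol to +39.7 kcal/mol); this step's class, at -43.0 kcal/mol, belongs to the first third; for related steps textbooks know this direction, the more downhill the earlier the saddle point, as the Hammond postulate. Eight of ten or more of the steps of this step's class keep within 7 points of its median; allow for as much on a next step of the class. For steps of this kind the more reliable ωB97M-V/def2-TZVP puts the reaction energy about 9 kcal/mol lower than B3LYP-D3(BJ)/def2-SVP does, which would make it about -47 kcal/mol for this step. At ωB97M-V/def2-TZVP the median reaction energy for this step's class would be about -52 kcal/mol in place of -43.0 kcal/mol.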